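The bonds to be made and broken are named by the atom labels of this reaction: `C[CH:2]=[O:8].C[CH:4]([NH2:6])[CH2:1]N>>[H]/[N:6]=[CH:4]\C.C[CH:2]([OH:8])[CH2:1]N`. In this step a carbon-carbon bond forms, a hydrogen-oxygen bond forms, a carbon-carbon bond breaks, a hydrogen-nitrogen bond breaks, a carbon-nitrogen single bond becomes a double bond and a carbon-oxygen double bond becomes a single bond; the steps of its class, steps that start from two molecules, taken from a public data set and computed anew, all share this pattern of bonds between the same elements. Membership goes by the changing bonds and by which of them share an atom, not by what else the molecules bear; the largest member has 10 non-hydrogen atoms.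

One molecule, `C[CH:2]=[O:8]`, is acetaldehyde: C2 is the carbonyl carbon, with a methyl group, one hydrogen and the double bond to O8. The other, `C[CH:4]([NH2:6])[CH2:1]N`, is a diamine on a three-carbon chain. Its C4 bears a methyl group, one hydrogen, the primary amino group with N6, and the methylene carbon C1; C1 bears another primary amino group. H6 is one of the two hydrogens on N6. Two bonds form: C2-C1, between the carbonyl carbon and the methylene carbon, and O8-H6. Two bonds break: C1-C4 and H6-N6. C4-N6 rises to a double bond and C2-O8 drops to a single bond. At the saddle point the reacting atoms form a ring of six atoms. One product is a small imine, `[H]/[N:6]=[CH:4]\C`: C4 now bears a double bond to N6, and N6 has one hydrogen left. The other, `C[CH:2]([OH:8])[CH2:1]N`, is an amino alcohol: C2 now bears a hydroxyl group and the new bond to the methylene carbon.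

Geometries from B3LYP-D3(BJ)/def2-SVP; on them electronic energies in the gas phase, barriers from the separated molecules. 68.1 kcal/mol at M06-2X/def2-TZVP, 69.6 kcal/mol at ωB97M-V/def2-TZVP: this step's barrier moves by +1.5 kcal/mol between the two. Among the 98 steps of its class computed alike the median move is +1.6 kcal/mol; between +0.6 kcal/mol and +2.7 kcal/mol lie eight of ten: this step lies inside that span. The barrier at ωB97M-V/def2-TZVP of a next step computed alike is estimated by its barrier at M06-2X/def2-TZVP with the class's median added, give or take 1.1 kcal/mol: it held in eight of ten or more of these steps. Taken as it is, this step's barrier at M06-2X/def2-TZVP misses the one at ωB97M-V/def2-TZVP by 1.5 kcal/mol; once the median is added the distance is 0.1 kcal/mol (the sum: 69.7 kcal/mol): within the allowance. This step is itself among the 98 steps counted.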